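`[CH2:9]=[S+:8][O-:5].C/[CH:3]=[CH:6]\CO`

What stays the same in both reactions: the dipole `[CH2:9]=[S+:8][O-:5]`, with S8 in the middle, C9 as its methylene end and O5 as its oxygen end, formal plus on sulfur and formal minus on oxygen. Also shared: the alkene carbons C3 and C6, with a methyl group on C3. Here is the hydroxymethyl reaction: `[CH2:9]=[S+:8][O-:5].C/[CH:3]=[CH:6]\CO>>C[C@@H:3]1[O:5][S:8][CH2:9][C@@H:6]1CO`. And the 3-cyanophenyl one: `[CH2:9]=[S+:8][O-:5].C/[CH:3]=[CH:6]\c1cccc(C#N)c1>>C[C@@H:3]1[O:5][S:8][CH2:9][C@@H:6]1c1cccc(C#N)c1`. Reading off the drawings, two bonds form: C9-C6 and O5-C3. C9-S8 drops to a single bond, and C6-C3 drops to a single bond as well. The product ring has five atoms: C3, O5, S8, C9 and C6.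

What differs is one group, the one on C6. One member carries hydroxymethyl there, the other carries 3-cyanophenyl, with the cyano group out on the benzene ring, away from the reacting atoms. The varied group sits directly on an atom that gains a bond, and C3, the other alkene carbon, is its neighbour's neighbour.

Open questions. What does the swap do to the barrier? Does it touch the bond forming at C6, or O5-C3 at the other alkene carbon, or both? Do charges on the reacting atoms move?

Energies now: what follows is electronic energy at ωB97M-V/def2-TZVP on geometries from B3LYP-D3(BJ)/def2-SVP in the gas phase, with each barrier counted from the separated molecules, wherever nothing else is named. In the calculation, going from the hydroxymethyl member to the 3-cyanophenyl member raises the barrier in electronic energy above the separated molecules at ωB97M-V/def2-TZVP//B3LYP-D3(BJ)/def2-SVP in the gas phase by 2.9 kcal/mol, from 16.8 kcal/mol to 19.7 kcal/mol.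

On to the two saddle points. Both are endo, with methyl as the reference group, and the reacting atoms form a ring of five atoms in each. For the bonds and atoms, by bond order is meant the Wiberg bond order in the IAO basis, by charge the IAO charge, at B3LYP-D3(BJ)/def2-SVP. As for position along the path, the transition state is early in both members.

One bond at a time, starting at the varied carbon: how far has C9-C6 come, and what charge sits on C9 and C6? Here the two members are about the same in the share of its change in bond order that C9-C6 has made, the charge on C9 and the charge on C6, all at the transition state.

Then the other alkene carbon, where the methyl group stays put: how far has O5-C3 come? In the calculation, the share of its change in bond order that O5-C3 has made at the transition state of the hydroxymethyl member, 27%, is smaller than that at the transition state of the 3-cyanophenyl member, 33%. Looking inside the 3-cyanophenyl member on its own, C9-C6 and O5-C3 are about equally far along at the transition state of the 3-cyanophenyl member.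

What about the atoms of that new bond? At the oxygen end of the dipole, the charge on O5 at the transition state of the hydroxymethyl member, -0.74 e, is more negative than that at the transition state of the 3-cyanophenyl member, -0.71 e. At the alkene end, the two members show C3 with a charge of -0.05 e at the transition state of the hydroxymethyl member and C3 with a charge of -0.03 e at the transition state of the 3-cyanophenyl member.

Where does the step end? Product against reactants, the reaction energy in electronic energy between the separate, relaxed molecules of the two sides at ωB97M-V/def2-TZVP//B3LYP-D3(BJ)/def2-SVP in the gas phase for the hydroxymethyl member, -39.5 kcal/mol, is lower than that for the 3-cyanophenyl member, -38.2 kcal/mol.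

One check on the two barriers from the geometry side: the barrier in electronic energy above the separated molecules at B3LYP-D3(BJ)/def2-SVP in the gas phase for the hydroxymethyl member, 7.3 kcal/mol, is lower than that for the 3-cyanophenyl member, 8.5 kcal/mol.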